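Notes to self on what "the barrier" means for one saddle point.

Start with what sits where in `CC[C@@H]1[C@@H](C(=O)OC)[C@H:1]2[CH:8]=[N:2][C@@H:6]1[N:4]=[N:9]2>>CC[C@@H]1[C@@H](C(=O)OC)[CH:1]=[CH:8][N:2]=[CH:6]1.[N:9]#[N:4]`. Next to C1 stands the ring carbon that carries the methyl ester group, and next to C6 stands the ring carbon that carries the ethyl group. These two substituted carbons are bonded to each other and form one bridge between C1 and C6. C8 and N2 form the second bridge, and N9 and N4 the third. As drawn, from left to right, this step is a retro-Diels-Alder loss of dinitrogen from the bicyclic adduct of an azine and an alkene. Two bonds break, C1-N9 and N4-C6. C1-C8 rises to a double bond, C6-N2 rises to a double bond, N4-N9 rises to a triple bond, and N2-C8 drops to a single bond. N9 and N4 leave as dinitrogen, and what remains is a single six-membered ring with the ester and ethyl groups still in place.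

So, how high is the saddle point on this path? When I write "the barrier", which number do I mean? How far does that number move from one kind of energy to the next, and from one level to the next?

What follows is electronic energy at ωB97M-V/def2-TZVP on geometries from B3LYP-D3(BJ)/def2-SVP in the gas phase wherever nothing else is named, with each barrier counted from the reactant at its lowest located minimum. On that footing the calculation gives a barrier above the reactant at its lowest located minimum, in electronic energy at ωB97M-V/def2-TZVP//B3LYP-D3(BJ)/def2-SVP in the gas phase that comes to 10.6 kcal/mol.

Now the kinds of energy, one at a time. Zero-point energy is the vibrational energy that a structure keeps even in its lowest vibrational state. Including it gives a barrier above the reactant at its lowest located minimum, in electronic energy with zero-point energy at ωB97M-V/def2-TZVP//B3LYP-D3(BJ)/def2-SVP in the gas phase that comes to 8.6 kcal/mol. Enthalpy comes next, with a barrier above the reactant at its lowest located minimum, in enthalpy at ωB97M-V/def2-TZVP//B3LYP-D3(BJ)/def2-SVP in the gas phase that comes to 8.9 kcal/mol. Free energy brings a barrier above the reactant at its lowest located minimum, in free energy (harmonic, 1 atm) at ωB97M-V/def2-TZVP//B3LYP-D3(BJ)/def2-SVP in the gas phase that comes to 8.8 kcal/mol. The treatment of low modes gives a barrier above the reactant at its lowest located minimum, in free energy (low modes after Grimme, 1 atm) at ωB97M-V/def2-TZVP//B3LYP-D3(BJ)/def2-SVP in the gas phase that comes to 8.6 kcal/mol. Changing the standard state on the harmonic number gives a barrier above the reactant at its lowest located minimum, in free energy (harmonic, 1 M) at ωB97M-V/def2-TZVP//B3LYP-D3(BJ)/def2-SVP in the gas phase that comes to 8.8 kcal/mol. The same change on the low-mode number gives a barrier above the reactant at its lowest located minimum, in free energy (low modes after Grimme, 1 M) at ωB97M-V/def2-TZVP//B3LYP-D3(BJ)/def2-SVP in the gas phase that comes to 8.6 kcal/mol.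

The geometry's own level has its shifts too. For zero-point energy, at B3LYP-D3(BJ)/def2-SVP in the gas phase, electronic energy with zero-point energy in place of electronic energy lowers the barrier, counted from the reactant at its lowest located minimum, by 2.0 kcal/mol. For enthalpy, at B3LYP-D3(BJ)/def2-SVP in the gas phase, enthalpy in place of electronic energy lowers the barrier, counted from the reactant at its lowest located minimum, by 1.7 kcal/mol. For free energy, at B3LYP-D3(BJ)/def2-SVP in the gas phase, free energy (harmonic, 1 atm) in place of electronic energy lowers the barrier, counted from the reactant at its lowest located minimum, by 1.8 kcal/mol.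

Next, hold the structures and change only the level. Keeping the structures of the saddle point and of the minima on both sides as B3LYP-D3(BJ)/def2-SVP gave them, the barrier in electronic energy above the reactant at its lowest located minimum in the gas phase is 7.4 kcal/mol at B3LYP-D3(BJ)/def2-SVP, 5.9 kcal/mol at B3LYP-D3(BJ)/def2-TZVP, 10.3 kcal/mol at M06-2X/6-31G(d), 10.8 kcal/mol at PBE0-D3(BJ)/def2-SVP and 10.6 kcal/mol at ωB97M-V/def2-TZVP. Now each one against the geometry's own level. The first comparison: set against B3LYP-D3(BJ)/def2-SVP, B3LYP-D3(BJ)/def2-TZVP//B3LYP-D3(BJ)/def2-SVP lowers the barrier, counted from the reactant at its lowest located minimum, by 1.5 kcal/mol, both in electronic energy in the gas phase. The second one has a different functional and basis: set against B3LYP-D3(BJ)/def2-SVP, M06-2X/6-31G(d)//B3LYP-D3(BJ)/def2-SVP raises the barrier, counted from the reactant at its lowest located minimum, by 2.9 kcal/mol, both in electronic energy in the gas phase. The third has a different functional on the same basis: set against B3LYP-D3(BJ)/def2-SVP, PBE0-D3(BJ)/def2-SVP//B3LYP-D3(BJ)/def2-SVP raises the barrier, counted from the reactant at its lowest located minimum, by 3.4 kcal/mol, both in electronic energy in the gas phase.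

Last, where the step leads. The path has a reaction energy between the minima at the two ends of the path, in electronic energy at B3LYP-D3(BJ)/def2-SVP in the gas phase that comes to -32.3 kcal/mol. It also has a reaction energy between the minima at the two ends of the path, in electronic energy at ωB97M-V/def2-TZVP//B3LYP-D3(BJ)/def2-SVP in the gas phase that comes to -34.5 kcal/mol.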